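`COC(=O)O[C:5]1=[C:8](OC)[CH2:6][O:7][C:9](=O)[CH2:4]1`

The reactant carries a methyl carbonate group on C5, bound through one of its oxygens, and a methoxy group on C8, and these two carbons share the ring's double bond: `COC(=O)O[C:5]1=[C:8](OC)[CH2:6][O:7][C:9](=O)[CH2:4]1>>COC(=O)O[C:5]([C:8](OC)=[CH2:6])=[CH2:4].O=[C:9]=[O:7]`. As drawn, from left to right, this step is a retro-hetero-Diels-Alder loss of carbon dioxide from a 3,6-dihydro-2-pyranone to a diene.

What is the ring? It is a lactone with six ring atoms, in the order C5, C8, C6, O7, C9 and C4. C9 is the carbonyl carbon: it bears an oxygen outside the ring by a double bond and the ring oxygen O7 by a single bond. C6 is a methylene between C8 and O7, and C4 is a methylene between C5 and C9. Neither methylene bears any further group.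

Which bonds are lost? Two bonds break, C4-C9 and C6-O7. These are the two ring bonds that hold the O7-C9 unit to the carbon part of the ring, and no new bond forms between atoms that were apart in the reactant.

What becomes of the unit that leaves? O7-C9 rises to a double bond. C9 now bears two doubly bound oxygens, and this is carbon dioxide, the smaller of the two products as drawn.

What becomes of the four ring carbons that stay? C4-C5 rises to a double bond, C8-C6 rises to a double bond, and C5-C8 drops to a single bond. The ring is gone, and the new open chain has C4 and C6 as methylene ends, each doubly bound to its neighbour. C5 still bears the methyl carbonate group and C8 the methoxy group, and no bond inside either group changes.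

B3LYP-D3(BJ)/def2-SVP for energies, geometries and harmonic frequencies alike, an ideal gas at 298.15 K and 1 atm; in this class one molecule passes through the saddle point, and barriers count from the reactant at its lowest located minimum. A Gibbs free energy of activation adds to the electronic barrier the changes in zero-point energy, thermal enthalpy and, times minus the temperature, entropy. This reaction's barrier: 40.9 kcal/mol in electronic energy, 38.6 kcal/mol in free energy; the correction is -2.3 kcal/mol. Four in five of 491 counted reactions of the class show a correction from -2.9 kcal/mol to -1.4 kcal/mol, median -2.2 kcal/mol; here it lies inside that range. What to try on a further reaction of the class: take off 2.2 kcal/mol, allow a margin of 0.8 kcal/mol; at least four cases in five stayed inside that. What the median correction gives here, 38.7 kcal/mol, misses the computed 38.6 kcal/mol by 0.1 kcal/mol: inside the margin.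

How often such an estimate holds was counted on some computed cases of the class; for further cases it may hold less often.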